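`N#C[C:3]#[N+:6][N-:1]c1ccccc1.CCC[C:7]#[N:9]`

A cyano group sits on C3 and a phenyl group on N1 in the reaction `N#C[C:3]#[N+:6][N-:1]c1ccccc1.CCC[C:7]#[N:9]>>CCC[c:7]1[n:1](-c2ccccc2)[n:6][c:3](C#N)[n:9]1`. C3 is triply bonded to N6, which has a formal positive charge; N6 is joined to N1, which has a formal negative charge. In the second molecule, a propyl group sits on C7, and C7 is triply bonded to N9. Two bonds form, C3-N9 and N1-C7, and they close a ring through N6. The step drawn here, read from left to right, is a 1,3-dipolar cycloaddition of a nitrile imine to a cyano group. How high is the barrier of this step? Does the same saddle point carry one number or several, and how far apart do they lie? Where does the step end?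

For the first number, unless something else is named, an energy here is an electronic energy at ωB97M-V/def2-TZVP on geometries from B3LYP-D3(BJ)/def2-SVP in the gas phase and a barrier is counted from the separated molecules. The step has a barrier that comes to 5.1 kcal/mol above the separated molecules, in electronic energy at ωB97M-V/def2-TZVP//B3LYP-D3(BJ)/def2-SVP in the gas phase. The saddle point can stay fixed while the method that evaluates its energy is replaced, which gives a row of barriers for one and the same structure. With the saddle point and the minima on both sides kept as optimised at B3LYP-D3(BJ)/def2-SVP, the barrier in electronic energy above the separated molecules in the gas phase comes to 3.7 kcal/mol at B3LYP-D3(BJ)/def2-SVP, 2.6 kcal/mol at B3LYP-D3(BJ)/6-31G(d), 7.4 kcal/mol at M06-2X/6-311+G(d,p), 6.3 kcal/mol at M06-2X/6-31G(d) and 5.1 kcal/mol at ωB97M-V/def2-TZVP. Each entry in that row can also be read as a shift against the level that supplied the geometries. One comparison keeps the functional and swaps the basis set: set against B3LYP-D3(BJ)/def2-SVP, B3LYP-D3(BJ)/6-31G(d)//B3LYP-D3(BJ)/def2-SVP lowers the barrier, counted from the separated molecules, by 1.1 kcal/mol; both barriers are in electronic energy in the gas phase. With that same basis set and a different functional, set against B3LYP-D3(BJ)/def2-SVP, M06-2X/6-31G(d)//B3LYP-D3(BJ)/def2-SVP raises the barrier, counted from the separated molecules, by 2.6 kcal/mol; both barriers are in electronic energy in the gas phase. With that different functional and another basis set, set against B3LYP-D3(BJ)/def2-SVP, M06-2X/6-311+G(d,p)//B3LYP-D3(BJ)/def2-SVP raises the barrier, counted from the separated molecules, by 3.7 kcal/mol; both barriers are in electronic energy in the gas phase.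

The step ends at `CCCc1nc(C#N)nn1-c1ccccc1`, whose five-membered ring carries the propyl, cyano and phenyl groups. The calculation finds a reaction energy that comes to -79.6 kcal/mol between the minima at the two ends of the path, in electronic energy at ωB97M-V/def2-TZVP//B3LYP-D3(BJ)/def2-SVP in the gas phase. It also gives a reaction energy that comes to -70.3 kcal/mol between the minima at the two ends of the path, in electronic energy at B3LYP-D3(BJ)/def2-SVP in the gas phase.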